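What has to happen for a methyl hydrogen on one ring carbon of `C=C(N)C1(C)NC1(C)C` to sit on the methylene end of the neighbouring enamine?

What do the drawn structures say? With labels, the reactant is `C[C:4]1([C:2](N)=[CH2:3])N[C:8]1(C)[CH3:7]` and the product is `C/[C:4](N[C:8](C)=[CH2:7])=[C:2](/N)[CH3:3]`. The reactant holds a three-membered ring made of C4, C8 and a nitrogen. C4 carries a methyl group and the alkene carbon C2, which bears an amino group and is doubly bonded to the methylene carbon C3. C8 carries two methyl groups, one of them being C7 with the hydrogen H7.

Which bonds change? C3-H7 forms, C7-H7 breaks, and the ring bond C4-C8 breaks. Among the drawn double bonds, C8-C7 rises to a double bond, C4-C2 rises to a double bond, and C3-C2 drops to a single bond. The nitrogen keeps both of its ring carbons, so the product is one open chain.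

What shape do the reacting atoms take? C3, C2, C4, C8, C7 and H7 form a ring of six atoms at the saddle point.

Where does the hydrogen sit between its two carbons, and how stretched is the ring bond? For the three distances the calculation gives 1.29 Å for C3-H7 and 1.68 Å for C7-H7 and 1.74 Å for C4-C8 at the transition state.

How are bond orders counted? In what follows, charges are IAO charges and bond orders are Wiberg bond orders in the IAO basis, at B3LYP-D3(BJ)/def2-SVP on the data set's geometries.

How far has each of the three bonds changed? For the hydrogen, C3-H7 has made 62% of its change in bond order at the transition state, and C7-H7 has made 65% of its change in bond order. For the ring bond, C4-C8 has made 38% of its change in bond order.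

How do the two parts of the hydrogen shift compare? The calculation finds that at the transition state, C7-H7 and C3-H7 are about equally far along. Set against the ring opening, at the transition state, C3-H7 is further along than C4-C8.

Have the three bonds that change order taken part? The calculation gives a bond order of 1.31 for C8-C7 at the transition state, a bond order of 1.20 for C4-C2 and a bond order of 1.27 for C3-C2.

Which side does the saddle point look like? By the calculation, the saddle point is central, with a synchronicity of 0.84 at the transition state.

How are the energies counted? Here barriers are counted from the reactant as the data set optimised it on its own; unless something else is named they are given in electronic energy, in the gas phase, at B3LYP-D3/TZVP. The energies are the RGD1 data set's own, at B3LYP-D3/TZVP; the set assigned the saddle point to this reaction with a trained classifier and reports no path followed from it at a DFT level; bond orders and charges are ours, at B3LYP-D3(BJ)/def2-SVP on the data set's geometries.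

How high is the climb? The calculation gives a barrier in electronic energy at B3LYP-D3/TZVP in the gas phase (above the reactant as the data set optimised it on its own) that comes to 53.6 kcal/mol.

How do the two sides compare? The calculation gives a reaction energy in electronic energy at B3LYP-D3/TZVP in the gas phase (between the molecules of the two sides, each as the data set optimised it on its own) that comes to -13.7 kcal/mol.

And the way back? The calculation gives a 67.3 kcal/mol reverse barrier in electronic energy at B3LYP-D3/TZVP in the gas phase (above the product as the data set optimised it on its own).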